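On seeing `[CH2:9]=[C:3](O)/[CH:1]=[CH:7]/O` beside `O[C:3]1=[CH:1][C@H:7](O)[CH2:9]1`, the forecaster thought of a ring closure in which the four-carbon chain C9, C3, C1, C7 would fold until its two end carbons meet. The drawn structures show what has to happen. C7-C9 forms. C3-C9 drops to a single bond, C3-C1 rises to a double bond, and C7-C1 drops to a single bond. The product is a four-membered ring that keeps one hydroxyl group on C3 and carries the other on C7, now a saturated carbon.

The forecaster reasoned that the closure should run in one act, without an intermediate, through a twisting of the two chain ends. It reasoned that the ring would be costly to build and that the open chain would give up its conjugation, so the climb toward the ring was expected to be the harder direction. The hydroxyl group on C3 was thought to matter little for the barrier, because it would not touch the new bond. The hydroxyl group on C7 should, in the forecaster's view, stabilise the twisted transition structure, and the barrier was therefore expected to lie somewhat under that of the unsubstituted chain. For the geometry, the forecaster pictured the two end carbons roughly midway between their separation in the open chain and the final single bond. With the ends partly rotated and the double bonds partly shifted, the transition state was expected to be central.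

The geometry comes before the energies. In the optimised saddle point the reacting atoms form a ring of four atoms, with C7-C9 measuring 2.15 Å at the transition state; the same contact ends as C7-C9 measuring 1.58 Å at the product end of the path. On this distance, the blind forecast of 2.15 Å for C7-C9 at the transition state was exactly right, which counts as a hit.

How far the bonds have come is a matter of bond orders, and a convention is needed: by bond order is meant the Wiberg bond order in the IAO basis, by charge the IAO charge, at B3LYP-D3(BJ)/def2-SVP. The new bond appears with a C7-C9 bond order of 0.52 at the transition state. Around the ring the calculation finds a C3-C9 bond order of 1.29, a C3-C1 bond order of 1.49 and a C7-C1 bond order of 1.26. Along the path the bonds change in one stage. C7-C9 has made 52% of its change in bond order at the transition state. The blind forecast that the transition state would be central holds: the transition state is central.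

The two end carbons can also be followed by their charges. C9 carries a charge of -0.42 e on C9 at the reactant end of the path and a charge of -0.41 e on C9 at the transition state. For C7 the corresponding values are a charge of 0.10 e on C7 at the reactant end of the path and a charge of 0.13 e on C7 at the transition state.

The energies remain, and they too need a convention: what follows is electronic energy at ωB97M-V/def2-TZVP on geometries from B3LYP-D3(BJ)/def2-SVP in the gas phase wherever nothing else is named, with each barrier counted from the minimum at the reactant end of the path. Between open chain and ring the computed path has an 8.4 kcal/mol reaction energy in electronic energy between the minima at the two ends of the path at ωB97M-V/def2-TZVP//B3LYP-D3(BJ)/def2-SVP in the gas phase. The height of the saddle point was evaluated with three functionals on one set of geometries: with the saddle point and the minima on both sides kept as optimised at B3LYP-D3(BJ)/def2-SVP, the barrier in electronic energy above the minimum at the reactant end of the path in the gas phase comes to 35.1 kcal/mol at B3LYP-D3(BJ)/def2-SVP, 36.5 kcal/mol at M06-2X/def2-TZVP and 35.3 kcal/mol at ωB97M-V/def2-TZVP. As to the barrier, the blind forecast of 38.0 kcal/mol for the barrier in electronic energy above the minimum at the reactant end of the path at ωB97M-V/def2-TZVP//B3LYP-D3(BJ)/def2-SVP in the gas phase was 2.7 kcal/mol too high.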